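What does one group on the carbonyl carbon do to the barrier of this ring closure? I start with the ethyl member as drawn: `CCC(=O)[N-:5][N+:6](C)=[CH2:9].FC(F)C[C:8]#[CH:7]>>CCC(=O)[N:5]1[N:6](C)[CH2:9][C:8](CC(F)F)=[CH:7]1`. I read the atoms one by one. N5 carries the formal negative charge and N6 the positive one. C9 is the methylene end on N6. C7 is the terminal carbon of the triple bond. C8 is its inner carbon and bears the difluoroethyl chain. Two bonds form: C9-C8 and N5-C7. C9-N6 drops to a single bond, and C7-C8 drops from a triple to a double bond. The product `CCC(=O)N1C=C(CC(F)F)CN1C` holds a five-membered ring.

Now the change. The methoxy member starts from `[CH2:9]=[N+:6](C)[N-:5]C(=O)OC` and meets the same partner, `C#CCC(F)F`. An ethyl group has become a methoxy group. That group sits on the carbonyl carbon. The carbonyl carbon is bonded to N5, and N5 gains a bond. The group itself gains no bond and loses none. It stands next to a reacting atom, one atom off.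

I have three questions. How high is each barrier? How far has each new bond come at the transition state? Where does each step end?

Barriers first. The level is ωB97M-V/def2-TZVP//B3LYP-D3(BJ)/def2-SVP in the gas phase, the energies are given in electronic energy and a barrier is counted from the separated molecules, unless something else is named. In the calculation, going from the methoxy member to the ethyl member raises the barrier in electronic energy above the separated molecules at ωB97M-V/def2-TZVP//B3LYP-D3(BJ)/def2-SVP in the gas phase by 6.4 kcal/mol, from 6.3 kcal/mol to 12.7 kcal/mol.

Now I turn to the transition states. The charges are IAO charges and the bond orders are of Wiberg's kind, in the IAO basis, at B3LYP-D3(BJ)/def2-SVP. Where on the path do they stand? The transition state is early in both members.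

The group stands next to N5. The bond to ask about is N5-C7. Then comes C9-C8, across the forming ring. How do these two compare in the methoxy member? At the transition state of the methoxy member, C9-C8 and N5-C7 are about equally far along.

I set the two members side by side. Here the two members are about the same in the mean share of their change in bond order that the two forming bonds have made, the charge on C9, the charge on N5, the charge on C8, the charge on C7 and the synchronicity, all at the transition state.

Where does each step end? I take the closed ring in each member. For these, the reaction energy in electronic energy between the separate, relaxed molecules of the two sides at ωB97M-V/def2-TZVP//B3LYP-D3(BJ)/def2-SVP in the gas phase for the methoxy member, -67.7 kcal/mol, is lower than that for the ethyl member, -64.5 kcal/mol.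

Last, I go back to the barriers. The barrier in electronic energy above the separated molecules at B3LYP-D3(BJ)/def2-SVP in the gas phase for the methoxy member, 0.4 kcal/mol, is lower than that for the ethyl member, 6.9 kcal/mol.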